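What could the forecaster see, and what could it not? It had the structures, the bonds that change, the level, the medium and the question asked, and it had no number of the calculation. The step as drawn is `C[n:7]1[n:2][n:1][c:4](CCc2ccccc2)[n:5]1>>C[N-:7][N+:5]#[C:4]CCc1ccccc1.[N:2]#[N:1]`.

The step drawn here, read from left to right, is a loss of dinitrogen from a 2,5-disubstituted tetrazole to a nitrile imine.

What do the structures themselves say? The reactant holds a ring of five atoms, four of them nitrogen and one carbon. N7 carries the methyl group and stands between N2 and N5. C4 carries a two-carbon chain that ends in a phenyl ring, and it stands between N1 and N5. Two bonds break, C4-N1 and N7-N2, and the pair N2 and N1 leaves as dinitrogen. The other product keeps N7, N5 and C4 in an open chain. It is drawn with a triple bond between N5 and C4, a negative charge on N7 and a positive charge on N5.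

How high should the barrier be? The forecaster reasoned that the cost would come from opening a stabilised ring and from making a reactive, high-energy dipole. It expected the growing stability of dinitrogen to repay only part of that cost at the transition state. The forecaster judged that the methyl group and the chain would give the dipole no special help. The forecaster concluded with a single figure for the barrier.

Where on the path should the transition state lie? The forecaster reasoned that the step would cost energy overall, since the dipole would be unstable and the ring stable. It concluded that the transition state should be late, with both breaking bonds already stretched.

How long should the two breaking bonds be at that point? The forecaster expected C4-N1 to stretch less, since it thought this bond the stronger one and since C4 must take up the triple bond. It expected N7-N2 to stretch further, since N7 should gain lone-pair stabilisation on cleaving. The forecaster concluded with one length for each bond.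

Turning to the calculation, the level is ωB97M-V/def2-TZVP//B3LYP-D3(BJ)/def2-SVP in the gas phase and the energies are given in electronic energy, unless something else is named; a barrier is counted from the minimum at the reactant end of the path.

What does the whole step cost between its two ends? The step carries a 25.1 kcal/mol reaction energy in electronic energy between the minima at the two ends of the path at ωB97M-V/def2-TZVP//B3LYP-D3(BJ)/def2-SVP in the gas phase.

Does a surrounding continuum bear on the climb? Going from the gas phase to the SMD (solvation model based on density) continuum model of toluene at B3LYP-D3(BJ)/def2-SVP, in electronic energy, raises the barrier, counted from the reactant at its lowest located minimum, by 1.8 kcal/mol.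

And with the more polar of the two media? Going from the gas phase to the SMD (solvation model based on density) continuum model of acetonitrile at B3LYP-D3(BJ)/def2-SVP, in electronic energy, raises the barrier, counted from the reactant at its lowest located minimum, by 3.2 kcal/mol.

How high is the climb itself, and how does it depend on the method? With the saddle point and the minima on both sides kept as optimised at B3LYP-D3(BJ)/def2-SVP, the barrier in electronic energy above the minimum at the reactant end of the path in the gas phase comes to 43.3 kcal/mol at B3LYP-D3(BJ)/def2-SVP, 43.2 kcal/mol at B3LYP/6-31G(d), 50.6 kcal/mol at ωB97X-D/6-311+G(d,p), 54.3 kcal/mol at ωB97X-D/def2-SVP and 50.5 kcal/mol at ωB97M-V/def2-TZVP. The blind forecast of 43.0 kcal/mol for the barrier in electronic energy above the minimum at the reactant end of the path at ωB97M-V/def2-TZVP//B3LYP-D3(BJ)/def2-SVP in the gas phase came out 7.5 kcal/mol too low.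

What does the saddle point look like? It has a single imaginary frequency of 435i cm-1. The optimised structures give C4-N1 at 1.36 Å at the reactant end of the path and C4-N1 at 1.80 Å at the transition state. The forecast of 2.05 Å for C4-N1 came out 0.25 Å too long.

And the bond on the methyl side of the ring? Here the structures give N7-N2 at 1.32 Å at the reactant end of the path and N7-N2 at 2.15 Å at the transition state. On this distance, the forecast of 2.20 Å for N7-N2 came out 0.05 Å too long, which counts as a hit.

How far have the bonds changed by then? By bond order is meant the Wiberg bond order in the IAO basis, by charge the IAO charge, at B3LYP-D3(BJ)/def2-SVP. The two breaking bonds carry a bond order of 0.53 for C4-N1 at the transition state and a bond order of 0.34 for N7-N2. Two of the surviving bonds carry a bond order of 1.88 for C4-N5 and a bond order of 2.51 for N2-N1. C4-N1 has covered 61% of the way to its product bond order, and N7-N2 has covered 74% of the way to its product bond order. On average the two breaking bonds stand at 68% of their change in bond order.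

Where does the charge go on the methyl-bearing nitrogen? The calculation places a charge of 0.15 e on N7 at the reactant end of the path and a charge of -0.19 e on N7 at the transition state.

Which motion carries the molecule over the saddle point? C4-N1 makes up 83% of the stretching of the two breaking bonds in the imaginary mode, and N7-N2 makes up 17% of the stretching of the two breaking bonds in the imaginary mode.

How do the two breaking bonds run along the path as a pair? The saddle point has a synchronicity of 0.91 at the transition state. Along the path the bonds change in one stage.

That leaves the place of the saddle point on the path. The blind forecast that the transition state would be late holds: the transition state is late.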